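On seeing the structures, the forecaster thought that nothing in them would activate the terminal alkene. The step as drawn, with labels on the reacting atoms, is `N#CC/[C:2](=[CH:1]\CCCC[CH:8]=[CH2:7])[CH:9]=[CH2:3]>>N#CC[C:2]1=[CH:9][CH2:3][CH2:7][C@@H:8]2CCCC[C@@H:1]21`. The step drawn here, read from left to right, is an intramolecular Diels-Alder reaction. One open chain carries every reacting atom. C3, C9, C2 and C1 make up the diene, with double bonds at C9-C3 and C1-C2. A cyanomethyl group stands on C2. A chain of four methylene groups runs from C1 to C8, and C8 is joined to the terminal carbon C7 by the alkene double bond. Two bonds form, C1-C8 and C3-C7. C1-C2, C9-C3 and C8-C7 drop to single bonds, and C2-C9 rises to a double bond. The product holds two fused six-membered rings, and its cyanomethyl group stands on a ring carbon of the new double bond.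

The forecaster reasoned that the cyanomethyl group would be insulated from the diene by its saturated carbon. It expected only a weak inductive tug from that group, and it argued that the system would hardly be polarised. The forecaster concluded that the electronic demand should be close to that of a parent cycloaddition of a diene and an alkene. The tether was thought to ease the translational entropy cost. The flexible chain would still have to be frozen into one folded conformer, and that should cost free energy. The forecaster judged that the count should start from the fully extended lowest conformer of the triene. It concluded that these costs should give the free-energy barrier its height.

The two forming bonds should then differ at the saddle point. The forecaster reasoned that the tether would pull C8 toward C1. It expected C1-C8 to be the more advanced bond, since that bond would also close the tether ring. C3-C7 at the free end should trail it. The unsubstituted terminal carbon C7 and the weakly perturbed diene should keep the spread between the two small. The forecaster pictured forming bonds that would still be long and a diene that would be only partly reorganised. It concluded that the transition state should be central.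

The energies come in here. The setting, unless another is named: free energy (harmonic, 1 M), ωB97M-V/def2-TZVP//B3LYP-D3(BJ)/def2-SVP, the gas phase, with a barrier measured from the reactant at its lowest located minimum. On the height of the climb, on the geometries optimised at B3LYP-D3(BJ)/def2-SVP, the saddle point's and those of the minima on both sides, the barrier in free energy (harmonic, 1 M) above the reactant at its lowest located minimum in the gas phase comes to 25.1 kcal/mol at B3LYP-D3(BJ)/def2-SVP, 29.1 kcal/mol at M06-2X/6-311+G(d,p), 23.5 kcal/mol at PBE0-D3(BJ)/def2-SVP, 31.8 kcal/mol at ωB97X-D/def2-TZVP and 31.0 kcal/mol at ωB97M-V/def2-TZVP. The blind forecast of 31.0 kcal/mol for the barrier in free energy (harmonic, 1 M) above the reactant at its lowest located minimum at ωB97M-V/def2-TZVP//B3LYP-D3(BJ)/def2-SVP in the gas phase is exactly the calculated value and counts as a hit. Over the whole step the calculation has a reaction energy that comes to -36.2 kcal/mol in free energy (harmonic, 1 M) between the reactant and the product, each at its lowest located minimum at ωB97M-V/def2-TZVP//B3LYP-D3(BJ)/def2-SVP in the gas phase.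

The geometry of the saddle point comes next, and its ring fusion is cis. The optimised structure has C1-C8 at 2.35 Å at the transition state. The forecast of 2.20 Å for C1-C8 is 0.15 Å shorter than the calculated value and counts as a hit. Across the other end of the diene lies C3-C7 at 2.22 Å. The forecast of 2.30 Å for C3-C7 is 0.08 Å longer than the calculated value and counts as a hit. C1-C8 at the transition state, 2.35 Å, is longer than C3-C7, 2.22 Å. The forecast that C1-C8 would be the more advanced bond does not hold. The finished bonds come to C1-C8 at 1.56 Å at the product end of the path and C3-C7 at 1.54 Å.

How far have the bonds come at this point? The bond orders are of Wiberg's kind, in the IAO basis and the charges are IAO charges, at B3LYP-D3(BJ)/def2-SVP. The two forming bonds carry C1-C8 with a bond order of 0.30 at the transition state and C3-C7 with a bond order of 0.37. Inside the diene the saddle point has C2-C9 with a bond order of 1.33, C1-C2 with a bond order of 1.50 and C9-C3 with a bond order of 1.53. The alkene carries C8-C7 with a bond order of 1.55. Along the path the bonds change in one stage. C1-C8 has made 31% of its change in bond order at the transition state, and C3-C7 has made 36% of its change in bond order. On average the two forming bonds stand at 33% of their change in bond order, beside a synchronicity of 0.91 at the transition state. On the position of the saddle point along the path, the blind forecast that the transition state would be central does not hold: the saddle point is early.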